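An amino group, an ether oxygen and an ethyl group sit on one carbon of the reactant, and a carboxylic acid carbon sits two atoms beyond that ether oxygen, as drawn in `CC(O[CH:7]([NH2:2])[CH2:5]C)[C:8](O)=[O:6]>>[H]/[N:2]=[CH:7]/OC(C)[C:8](O)([OH:6])[CH2:5]C`. In this step a carbon-carbon bond forms, a hydrogen-oxygen bond forms, a carbon-carbon bond breaks, a hydrogen-nitrogen bond breaks, a carbon-nitrogen single bond becomes a double bond and a carbon-oxygen double bond becomes a single bond; the steps of its class, steps that start from one molecule, taken from a public data set and computed anew, all share this pattern of bonds between the same elements. Membership goes by the changing bonds and by which of them share an atom, not by what else the molecule bears; the largest member has 10 non-hydrogen atoms.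

The reactant is an open chain, and neither structure bears a formal charge; the two are isomers. C7 carries one hydrogen, the amino nitrogen N2, the ether oxygen and C5, the methylene carbon of the ethyl group. N2 bears two hydrogens, and H2 is one of them. C8 is the acid carbon: it carries a hydroxyl group, the carbonyl oxygen O6 and a methine carbon that also bears a methyl group and the ether oxygen. Along the chain, the ether oxygen and the methine carbon stand between C7 and C8. C5 and C8 share no bond in the reactant, and O6 and H2 share none either.

In the carbon skeleton, C7-C5 breaks and C5-C8 forms. At the hydrogen, N2-H2 breaks and O6-H2 forms. C7-N2 rises to a double bond, and C8-O6 drops to a single bond. At the saddle point the reacting atoms form a ring of six atoms, which runs C5, C8, O6, H2, N2, C7 and back to C5.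

The product holds an imidate group and a geminal diol carbon. C7 now bears one hydrogen, the ether oxygen and doubly bonded N2, which has one hydrogen left. C8 bears two hydroxyl groups, one of them made of O6 and H2, along with the ethyl group and the methine carbon.

The two barriers told here count from the minimum at the reactant end of the path; in this class one molecule passes through the saddle point; all at B3LYP-D3(BJ)/def2-SVP, geometries and harmonic frequencies too, as an ideal gas at 298.15 K and 1 atm. To reach a free energy of activation the electronic barrier is corrected for zero-point energy, for thermal enthalpy and, through minus the temperature times its change, for entropy. This step has an electronic barrier of 62.6 kcal/mol; in free energy it stands at 61.0 kcal/mol: a correction of -1.6 kcal/mol. 53 of this class's steps give a median correction of -2.5 kcal/mol; their middle four fifths span -3.8 kcal/mol to -1.2 kcal/mol; the step told here lies inside that range. Taking 2.5 kcal/mol off the electronic barrier of each of these steps gave the one in free energy to within 1.3 kcal/mol in at least four cases in five: the margin to keep. Checked on this step itself: 60.1 kcal/mol from the rule, 61.0 kcal/mol from the calculation, a distance of 0.9 kcal/mol, inside the margin. With the geometries unchanged, a better level, ωB97M-V/def2-TZVP, gives this step an electronic barrier of 70.6 kcal/mol.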